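How far does the barrier of `NN[C:4](=O)[C:8](=[O:3])[CH2:1]N>>[O+:3]#[C-:8].NN[C:4](=O)[CH2:1]N` depend on the kind of calculation, and what is there to allow for on a next step like it?

C1-C4 has to be made, and C1-C8 and C4-C8 have to be broken. In this step a carbon-carbon bond forms, two carbon-carbon bonds break and a carbon-oxygen double bond becomes a triple bond; the steps of its class, steps that start from one molecule, taken from two public data sets and computed anew, all share this pattern of bonds between the same elements. Of a structure only the changing bonds, and which of them have an atom in common, decide on membership; 10 non-hydrogen atoms is the largest member's size.

The reactant `N[CH2:1][C:8](=[O:3])[C:4](=O)NN` is a chain of three carbons with a hydrazide group at one end and an amino group at the other. C1 is the methylene carbon: it bears the amino group and two hydrogens, and it is bonded to C8. C8, the middle carbon, is a ketone carbon, with O3 as its oxygen, joined by a double bond. C4 is the carbonyl carbon of the hydrazide group: it bears an unlabelled oxygen by a double bond and a nitrogen that carries the second nitrogen of the group. At the saddle point C1, C4 and C8 form a ring of three atoms, and O3 lies outside it. C8-O3 rises to a triple bond, and this pair of atoms departs as carbon monoxide, `[C-:8]#[O+:3]`, drawn with a positive charge on O3 and a negative charge on C8. What is new in the other product, `N[CH2:1][C:4](=O)NN`, is the C1-C4 bond: the methylene carbon now bears the carbonyl carbon directly.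

Counted from the minimum at the reactant end of the path: electronic energies, gas phase, geometries from B3LYP-D3(BJ)/def2-SVP throughout. 65.4 kcal/mol at M06-2X/def2-TZVP, 66.9 kcal/mol at ωB97M-V/def2-TZVP: this step's barrier moves by +1.5 kcal/mol between the two. The 37 steps of its class computed alike show +1.3 kcal/mol in the median for that change, eight of ten between 0.0 kcal/mol and +2.0 kcal/mol: this step lies inside that span. For a next step computed alike expect the barrier at ωB97M-V/def2-TZVP within 1.3 kcal/mol of its barrier at M06-2X/def2-TZVP plus the class's median: the sum lay that near in eight of ten or more of the steps counted. Taken as it is, this step's barrier at M06-2X/def2-TZVP misses the one at ωB97M-V/def2-TZVP by 1.5 kcal/mol; with the median added the sum reads 66.7 kcal/mol and misses by 0.2 kcal/mol: within the allowance. This step is itself among the 37 steps counted.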